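The bonds to be made and broken carry their atom labels in the reaction as drawn: `Fc1cc(F)cc(-c2ccc[n:3]c2)c1.C[C:5](=[O:9])[O:4][OH:2]>>Fc1cc(F)cc(-c2ccc[n+:3]([O-:2])c2)c1.C[C:5]([OH:9])=[O:4]`. As drawn, from left to right, this step is an oxidation of a pyridine at nitrogen to its N-oxide by a peracid. N3-O2 forms and O2-O4 breaks, and O2 is the atom that passes from the peracid to the nitrogen. In the same step O2-H2 breaks and H2-O9 forms, with H2 passing from O2 to O9. The oxidant `C[C:5](=[O:9])[O:4][OH:2]` is peracetic acid: C5 bears a methyl group, a double bond to O9 and a single bond to O4, and O4 is joined to O2, which carries H2. The substrate `Fc1cc(F)cc(-c2ccc[n:3]c2)c1` is a pyridine in which N3 is a ring atom with two carbon neighbours, no hydrogen and no formal charge. Neither of those neighbours carries a group other than hydrogen. A difluorophenyl group stands on the ring carbon two bonds from N3, and its two fluorine atoms are meta to the bond between the rings. In the product `[O-:2][n+:3]1cccc(-c2cc(F)cc(F)c2)c1`, N3 bears O2 by a single bond, with a formal positive charge on N3 and a formal negative charge on O2. O4-C5 rises to a double bond. C5-O9 drops to a single bond. The second product is `CC(=O)O`, acetic acid. A barrier is counted from the separated molecules; the level is B3LYP-D3(BJ)/def2-SVP throughout, and the kind of energy is electronic; nothing was optimised in a solvent model: the gas-phase geometries are kept, and the energy in such a model is computed on them as they are. The barrier of this step is 8.2 kcal/mol in a conductor-like polarizable continuum model of acetonitrile, 9.4 kcal/mol in the SMD (solvation model based on density) continuum model of acetonitrile; the shift with the change of model is +1.2 kcal/mol. Among the steps counted for the class, 55 in all, the shifts centre on a median of +1.4 kcal/mol, with eight of ten inside +0.9 kcal/mol to +1.7 kcal/mol; this step is one of the counted; it lies within that span. Should a further step of the class come up, the estimate of the barrier in the SMD model of acetonitrile is the value in the conductor-like model of acetonitrile plus 1.4 kcal/mol; the margin on that is 0.5 kcal/mol, the span's greatest distance from the median; the margin tells how well the one model's barrier can stand in for the other's, nothing on either model's accuracy. This step's barrier by the rule is 8.2 kcal/mol plus 1.4 kcal/mol, which is 9.6 kcal/mol; the barrier computed in the SMD model of acetonitrile is 9.4 kcal/mol, so that 0.2 kcal/mol lies between the two, inside the margin; had nothing been added, 1.2 kcal/mol would lie between the two.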